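`c1coc([C@@H:9]2[CH:1]=[CH:3][S:2]2)c1`

A furan ring, joined through the carbon next to its oxygen, sits on C9, and C9 also carries one hydrogen, C1 and S2. The reaction as drawn is `c1coc([C@@H:9]2[CH:1]=[CH:3][S:2]2)c1>>c1coc(/[CH:9]=[CH:1]/[CH:3]=[S:2])c1`. The step drawn here, read from left to right, is a four-electron ring opening of a 2H-thiete. The reactant `[CH:3]1=[CH:1][C@@H:9](c2ccco2)[S:2]1` is a four-membered ring of one sulfur atom and three carbons. Its double bond lies between C1 and C3, and S2 is bonded to C3 and C9. The product `[S:2]=[CH:3]/[CH:1]=[CH:9]/c1ccco1` is an open chain with the furan ring at one end and a thioaldehyde group at the other. S2-C9 breaks, and no new bond joins atoms that were apart in the reactant. C1-C9 rises to a double bond, C3-C1 drops to a single bond, and S2-C3 rises to a double bond. The new double bond at C9 is drawn trans. C9 is a stereocentre in the reactant and an alkene carbon in the product, and S2 ends up bonded to C3 alone. Electronic energies in the gas phase are used throughout; each reaction energy is taken between the reactant and the product, each at its lowest located minimum; the geometries come from B3LYP-D3(BJ)/def2-SVP and stay the same at both levels. For this step the calculation gives a reaction energy of -11.7 kcal/mol at M06-2X/def2-TZVP and of -9.2 kcal/mol at ωB97M-V/def2-TZVP, a shift of +2.5 kcal/mol. Within the class, over 106 counted steps, shifts run from +0.6 kcal/mol to +2.1 kcal/mol in eight cases of ten, with a median of +1.4 kcal/mol; this step, one of those counted, lies over that span. For a further step of this class, the class's rule gives that step's reaction energy at ωB97M-V/def2-TZVP as the one at M06-2X/def2-TZVP plus 1.4 kcal/mol, usually to within 0.8 kcal/mol, that span's farthest reach from its median; such a margin covers the move from one level to the other and says nothing of the error left at the second; 0.8 kcal/mol of margin on a median of 1.4 kcal/mol is more than half: what carries to a further step is the direction of the shift more than its size. Applied to this step, the rule turns -11.7 kcal/mol into -10.3 kcal/mol (plus 1.4 kcal/mol); the value computed at ωB97M-V/def2-TZVP is -9.2 kcal/mol, 1.1 kcal/mol away, outside the margin; if the 1.4 kcal/mol is left out, the gap comes to 2.5 kcal/mol.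

How often such an estimate holds was counted on some computed cases of the class; for further cases it may hold less often.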